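On seeing `[H]/N=[CH:5]\[CH2:2][O:1][N:8]=C>>[O:1]=[CH2:2].[H]/N=[CH:5]\[N:8]=C`, the forecaster thought of a chain of four reacting atoms that must close through a four-membered cyclic arrangement. It pictured the imine carbon migrating from carbon to nitrogen with loss of a small carbonyl fragment. In the drawing, C5 is bonded to C2, C2 to O1 and O1 to N8. C5-N8 forms, C2-C5 and O1-N8 break, and C2-O1 gains double-bond character.

How high should the barrier be? The forecaster reasoned that a four-center passage would have poor orbital overlap. It argued that a strong carbon-carbon bond would have to be paid for with only a weak nitrogen-oxygen bond cleaving alongside it. It expected the gain from the new carbon-oxygen pi bond and from the product to arrive only late in the event. The forecaster concluded that the barrier would be high, though short of a simple homolysis.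

What should the bonds look like at the top? With two bonds breaking and only one forming, the changes were expected to be fairly symmetric. The forecaster pictured C2-C5 stretched beyond a normal single bond and short of separation. It pictured C5-N8 as partially formed.

Where on the path should the transition state stand? The forecaster reasoned that the late gain of product stabilization would balance the partial formation of the new bond. It concluded that the transition state would be central.

What moves at the saddle point? The calculation finds a single imaginary frequency of 664i cm-1 there. The path has a single stage. Of the stretching of the three forming and breaking bonds in the imaginary mode, O1-N8 makes up 59%, and of the stretching of the three forming and breaking bonds in the imaginary mode, C2-C5 makes up 29%. Of the stretching of the three forming and breaking bonds in the imaginary mode, C5-N8 makes up 12%.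

How long is the new bond? The path ends with C5-N8 at 1.39 Å at the product end of the path, and the optimised saddle point has C5-N8 at 1.57 Å at the transition state. The forecast of 2.00 Å for C5-N8 was 0.43 Å too long.

And the carbon-carbon bond that goes? The path starts with C2-C5 at 1.51 Å at the reactant end of the path, and the saddle point has C2-C5 at 1.73 Å at the transition state. For this bond, the forecast of 2.15 Å for C2-C5 was 0.42 Å too long.

The nitrogen-oxygen bond remains. The computed structures show O1-N8 at 1.39 Å at the reactant end of the path and O1-N8 at 1.69 Å at the transition state.

How does the charge sit on the atoms of that bond? The bond orders are of Wiberg's kind, in the IAO basis and the charges are IAO charges, at B3LYP-D3(BJ)/def2-SVP. At N8 the calculation sets a charge of -0.09 e on N8 at the reactant end of the path beside a charge of 0.01 e on N8 at the transition state. At O1 the pair is a charge of -0.28 e on O1 at the reactant end of the path and a charge of -0.31 e on O1 at the transition state.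

How far has each bond come at the top? The saddle point holds C5-N8 with a bond order of 0.77 and C2-O1 with a bond order of 1.12. The bond order of C2-C5 at the transition state, 0.67, and that of O1-N8, 0.66, are about the same. C5-N8 has made 70% of its change in bond order at the transition state. For the two breaking bonds, C2-C5 has made 33% of its change in bond order, and O1-N8 has made 35% of its change in bond order. Along the path C2-C5 lags behind C5-N8, and along the path O1-N8 lags behind C5-N8. Between forming and breaking, the changes are thus less symmetric than the forecaster expected. On average the three forming and breaking bonds stand at 46% of their change in bond order at the transition state. As for the place of the saddle point on the path, the blind forecast that the transition state would be central holds: the saddle point is central.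

What does the step cost? Energies are given in electronic energy at M06-2X/def2-TZVP//B3LYP-D3(BJ)/def2-SVP in the gas phase, unless something else is named, and a barrier is counted from the minimum at the reactant end of the path. The step as a whole comes with a reaction energy in electronic energy between the minima at the two ends of the path at M06-2X/def2-TZVP//B3LYP-D3(BJ)/def2-SVP in the gas phase that comes to -15.5 kcal/mol. Now the climb itself. Keeping the structures of the saddle point and of the minima on both sides as B3LYP-D3(BJ)/def2-SVP gave them, the barrier in electronic energy above the minimum at the reactant end of the path in the gas phase is 67.7 kcal/mol at B3LYP-D3(BJ)/def2-SVP, 74.8 kcal/mol at ωB97M-V/def2-TZVP and 74.8 kcal/mol at M06-2X/def2-TZVP. The blind forecast of 42.0 kcal/mol for the barrier in electronic energy above the minimum at the reactant end of the path at M06-2X/def2-TZVP//B3LYP-D3(BJ)/def2-SVP in the gas phase was 32.8 kcal/mol too low.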